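`N#Cc1co[cH:1][cH:8]1`

I start with the ring of three atoms at the saddle point: C1, C8 and H1. All the change sits there. I write the step out to keep the labels straight: `N#Cc1co[cH:1][cH:8]1>>N#CC1=C[O+]=[C-:1][CH2:8]1`.

I read the reactant, `N#Cc1co[cH:1][cH:8]1`. It is a five-membered ring with one oxygen and a cyano group. C1 is bonded to the ring oxygen. C1 carries H1. C8 is the ring neighbour of C1 and carries a hydrogen of its own.

Now the product, `N#CC1=C[O+]=[C-:1][CH2:8]1`. H1 has left C1 and sits on C8. So C1-H1 breaks. And C8-H1 forms. That is a shift of a hydrogen from one carbon to the carbon next door. C8 now holds two hydrogens. C1 holds none, and it is drawn with a negative formal charge. The oxygen beside it is drawn with a positive one and a double bond to C1. The cyano group keeps its place and takes no part in the bond changes.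

I commit to that reading. One hydrogen, two carbons, a ring of three reacting atoms at the saddle point.

The geometries come from B3LYP-D3(BJ)/def2-SVP: the saddle point and the minima on both sides. Every other level is a single point on those geometries.

Now the questions. How high is the climb to this saddle point? Where does the product end lie against the reactant end? How much does each number move when the level changes?

The convention comes next: what follows is electronic energy at B3LYP-D3(BJ)/def2-SVP in the gas phase wherever nothing else is named, with each barrier counted from the minimum at the reactant end of the path.

For the climb the calculation gives a 73.0 kcal/mol barrier in electronic energy above the minimum at the reactant end of the path at B3LYP-D3(BJ)/def2-SVP in the gas phase. For the product end it gives a reaction energy of 61.7 kcal/mol in electronic energy between the minima at the two ends of the path at B3LYP-D3(BJ)/def2-SVP in the gas phase.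

I keep the functional and the basis set and take away the correction term. The calculation then gives a 73.0 kcal/mol barrier in electronic energy above the minimum at the reactant end of the path at B3LYP/def2-SVP//B3LYP-D3(BJ)/def2-SVP in the gas phase. As for the shift, going from B3LYP-D3(BJ)/def2-SVP to B3LYP/def2-SVP//B3LYP-D3(BJ)/def2-SVP, in electronic energy in the gas phase, moves the barrier, counted from the minimum at the reactant end of the path, by 0.0 kcal/mol, which counts as about the same. Between the two ends it gives a reaction energy of 61.8 kcal/mol in electronic energy between the minima at the two ends of the path at B3LYP/def2-SVP//B3LYP-D3(BJ)/def2-SVP in the gas phase.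

Now the other functional, with the other basis set. Here the calculation gives a 71.0 kcal/mol barrier in electronic energy above the minimum at the reactant end of the path at M06-2X/def2-TZVP//B3LYP-D3(BJ)/def2-SVP in the gas phase. Between the two ends it gives a reaction energy of 60.4 kcal/mol in electronic energy between the minima at the two ends of the path at M06-2X/def2-TZVP//B3LYP-D3(BJ)/def2-SVP in the gas phase. As for the shift in the climb, going from B3LYP-D3(BJ)/def2-SVP to M06-2X/def2-TZVP//B3LYP-D3(BJ)/def2-SVP, in electronic energy in the gas phase, lowers the barrier, counted from the minimum at the reactant end of the path, by 2.0 kcal/mol.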